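`[c:2]1(ccccc1)[C@H:6]1[C@H:1]([CH2:3][CH2:8][CH2:9][N:7]1[CH3:5])[O:4][C@@H](c1cc(cc(Cl)c1)Cl)CO` The chain begins at a hydroxyl group on a methylene carbon, which joins a carbon that also bears a dichlorophenyl ring and the ether oxygen O4. O4 leads to C1 of a saturated ring that runs through C3, C8, C9, N7 and C6 back to C1. N7 carries the methyl carbon C5, and C6 carries the phenyl ring through C2. The moving part is the ring itself, traced by C9-C8-C3-C1-C6-N7. The motion is a piperidine ring moving out of its chair. The chair is the one in which O4 on C1 is axial, C2 on C6 is equatorial and C5 on N7 is equatorial. A chair with an axial group need not be the lower of the ring's two chairs. The origin of the energies and coordinates is a neural network potential named OrbMol v2.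

The forecaster began from the bare carbocyclic ring, where leaving a chair forces several ring torsions through near-eclipsed arrangements, and judged that swapping a ring carbon for nitrogen changed little, as shorter bonds to N7 were offset by the missing hydrogens on that atom. It saw O4 on C1 crowded across the ring at the start and thought the twist would relieve this a little. The neighbouring phenyl and methyl groups on C6 and N7 already sat in a gauche clash, and the forecaster reasoned that the twist would push a group towards a flagpole-like orientation unless the torsion C2-C6-N7-C5 opened, adding to the barrier as the phenyl swung while C6 and N7 eclipsed. It did not count on nitrogen inversion for help. The hydroxyl on the side chain might hydrogen bond to N7, or the chain might stack over the phenyl, but the flexible chain was judged able to follow the ring and keep such contacts at a minor penalty. In sum, the forecaster took gains and penalties as nearly cancelling, placing the barrier slightly above that of the parent ring and the end point clearly above the start.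

The ring begins as a chair and finishes as a twist-boat. At the saddle point the ring's puckering amplitude comes to 0.58 Å; it is 0.56 Å in the chair and 0.73 Å in the twist-boat. The sum of the three bond angles at N7 is about 335° in the chair, 350° in the transition state and about 340° in the twist-boat. Gas-phase electronic energy is meant, counted from the starting form, where nothing else is named. This step carries a barrier of 10.3 kcal/mol in electronic energy. A single initial conformer underlies the barrier. On the barrier in electronic energy the forecaster gave 10.8 kcal/mol, which is 0.5 kcal/mol too high. The potential mimics ωB97M-V/def2-TZVPD. The calculation also gives a free energy barrier of 10.1 kcal/mol at 298 K (low modes after Grimme) and a barrier of 3.6 kcal/mol in electronic energy for the way back. The end lies 6.7 kcal/mol above the start in electronic energy. The free energy of the step at 298 K comes to 6.6 kcal/mol. For the end minus the start in electronic energy the guess stood at 5.5 kcal/mol, 1.2 kcal/mol too low. The step stops short of the opposite chair, which was not computed.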